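`C[Si](C)(C)/[CH:5]=[CH:6]/[CH2:8][B:9](Cl)Cl>>C[Si](C)(C)[C@H:5]([CH:6]=[CH2:8])[B:9](Cl)Cl`

`Cl[B:9](Cl)[CH2:8]/[CH:6]=[CH:5]/C1CCC1>>Cl[B:9](Cl)[C@@H:5](C1CCC1)[CH:6]=[CH2:8]`

The pair shown is made of two reactions of a single class: from left to right as drawn, a 1,3-borotropic shift of an allylboron compound each time.

The trimethylsilyl member carries a trimethylsilyl group on C5 where the cyclobutyl member carries a cyclobutyl group; that is the single change between the two structures. The trimethylsilyl group is a silicon with three methyl groups, bonded to C5 through the silicon. The cyclobutyl group is a ring of four carbons, bonded to C5 through one ring carbon. On the left-hand side of each reaction stands an allylboron compound: boron B9, with its two chlorines, is bonded to the methylene carbon C8, C8 is bonded to C6, and C6 is double-bonded to C5, which holds one hydrogen and the varied group. On the right-hand side stands an isomer with B9 on C5, and C6 and C8 make up a terminal vinyl group. For both members, B9-C5 is the new bond and B9-C8 is lost, C8-C6 rises to a double bond, and C6-C5 drops to a single bond. The varied group is on C5 on both sides, so it stands on an atom whose bonds change. On the right-hand side, C5 holds four different partners: boron, the varied group, C6 and one hydrogen.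

Only the medium changes; the reaction energies stay electronic and at B3LYP-D3(BJ)/def2-SVP; structures are not part of the comparison: reactants and products are the gas-phase ones in both media; both reaction energies are defined alike: the difference between the reactant and the product, each at its lowest located minimum, with the left-hand side subtracted; a difference of 1.0 kcal/mol or less is too close to call; above that, the lower reaction energy is the more negative or less positive one.

For the reaction energy in the gas phase the calculation returns -5.6 kcal/mol for the trimethylsilyl member and 2.2 kcal/mol for the cyclobutyl member; the two differ by 7.8 kcal/mol, with the trimethylsilyl member the lower.

The trimethylsilyl member's reaction energy in a conductor-like polarizable continuum model of toluene amounts to -5.8 kcal/mol, the cyclobutyl member's to 2.3 kcal/mol: the trimethylsilyl member is lower in reaction energy by 8.1 kcal/mol.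

Subtracting the trimethylsilyl member's reaction energy from the cyclobutyl member's gives the energy of a formal exchange: the cyclobutyl member's reaction forwards, the trimethylsilyl member's backwards.

The shifts from the gas phase to the conductor-like model of toluene are -0.2 kcal/mol (the trimethylsilyl member) and +0.1 kcal/mol (the cyclobutyl member); the difference reads +7.8 kcal/mol in the gas phase and +8.1 kcal/mol in the conductor-like model of toluene and so changes by 0.3 kcal/mol.

For 88 pairs from 89 reactions of the class, a pair's difference changes by a median of 0.2 kcal/mol, against 0.2 kcal/mol for a reaction energy alone, both as sizes; in eight pairs out of ten the change is 0.4 kcal/mol or less; a lower member is named in the gas phase in 69 pairs; in the conductor-like model of toluene that member stays lower in 69, gives way in none, and the call is too close in none; that count includes this pair.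

Given a further pair from this class, the difference in the conductor-like model of toluene can be put equal to the one in the gas phase, a rule that is off by 0.4 kcal/mol or less eight times out of ten; in 69 of the 69 ranked pairs the lower member stays the same; here the difference is no steadier than a single reaction energy, whose median shift is 0.2 kcal/mol against 0.2 kcal/mol; the counts compare one setting with the other and give no verdict on the continuum model.

In this pair the difference changes by 0.3 kcal/mol, within the rule's 0.4 kcal/mol; and the trimethylsilyl member keeps the lower reaction energy from the gas phase to the conductor-like model of toluene.

How often such an estimate holds was counted on some computed cases of the class; for further cases it may hold less often.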